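`CC(=O)O[C:6](=[CH2:1])[CH2:9][O:8][C:5](N(C)C)=[S:4]`

S4-C1 and O8-C9 are the two bonds at stake in this step, `CC(=O)O[C:6](=[CH2:1])[CH2:9][O:8][C:5](N(C)C)=[S:4]>>CC(=O)O[C:6]([CH2:1][S:4][C:5](N(C)C)=[O:8])=[CH2:9]`. As drawn, from left to right, this step is a [3,3] rearrangement of an O-allylic thiono compound to the S-allylic thiolo compound, drawn as one step. The molecule on the left is a thiocarbamate whose oxygen, O8, carries an allyl group, and that allyl group has an acetate on its central carbon, C6. The molecule on the right is an isomer of it, a thiocarbamate whose sulfur, S4, carries the same allyl group. Read along the left-hand structure, six atoms make an open chain: S4, C5, O8, C9, C6, C1. Its two ends are S4, the sulfur of the thiocarbonyl group, and C1, the methylene end of the carbon-carbon double bond. S4-C1 is the new bond on the right, joining those two ends. O8-C9 is gone on the right, and the allyl group now hangs on sulfur through C1, where it hung on oxygen through C9. S4-C5 drops to a single bond and C5-O8 rises to a double bond, which turns the thiocarbonyl group into a carbonyl group. C6-C1 drops to a single bond and C9-C6 rises to a double bond, which makes C9 the methylene end of the new carbon-carbon double bond. At the reacting atoms, C5 bears a dimethylamino group and C6 bears the acetate through its ester oxygen. Throughout this class one molecule becomes another; for both reaction energies the reactant side's energy is taken off the product side's: a difference between the reactant and the product, each at its lowest located minimum; the geometries, the harmonic frequencies and the energies all come from one level, B3LYP-D3(BJ)/def2-SVP in the gas phase. The correction of this step is -0.8 kcal/mol: its reaction energy is -11.6 kcal/mol in electronic energy and -12.4 kcal/mol with zero-point energy. Zero-point energy is what vibrations hold even at absolute zero; the number of molecules stays the same, so no free motion is traded for vibration: the correction comes from vibrations that have grown stiffer or softer. Leaving the class aside and counting all 14,077 computed steps in which one molecule becomes another, none larger than 26 non-hydrogen atoms, around a median of 0.0 kcal/mol, four in five of the corrections lie from -0.9 kcal/mol to +1.8 kcal/mol; without a class to go by, the estimate is the electronic reaction energy itself, give or take 1.8 kcal/mol. For the 344 steps counted in this class alone the correction has a median of -0.8 kcal/mol and spans -1.0 kcal/mol to -0.7 kcal/mol in four cases of five; the step told here stands inside that range. For a further step of the class: take 0.8 kcal/mol off its electronic reaction energy to obtain the one with zero-point energy; margin 0.2 kcal/mol (how far that range reaches from its median); the margins told here describe the correction's spread, not the reaction energy's accuracy. This step by the coarser rule: -11.6 kcal/mol unchanged, against -12.4 kcal/mol from the calculation, a gap of 0.8 kcal/mol, inside that rule's margin of 1.8 kcal/mol. With the class's median, -11.6 kcal/mol less 0.8 kcal/mol, the estimate for this step, -12.4 kcal/mol, meets the computed value to the tenth; of the two the class's rule lands nearer.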